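Student: If methanol adds to the cyano group of `N#CCNO` with its methyl group going to nitrogen, what does the saddle point look like, and how high does it stand?

Tutor: Let me begin with what a forecaster thought who saw only the drawn structures. The forecaster pictured a methyl group caught between its old oxygen and the nitrile nitrogen inside a ring of four atoms. It reasoned that the leaving oxygen and the incoming nitrogen would be forced to one side of the methyl carbon, where a substitution would want them on opposite sides. The forecaster judged the nitrile nitrogen a poor nucleophile and the nitrile carbon only a weak electrophile. The hydroxylamine-bearing methylene next to the cyano group was expected to do little to the ring. On all this the forecaster concluded that the barrier should be very high.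

For the geometry, the forecaster argued that the two bonds at the methyl carbon would be of like strength. It thought that the product would be neither strongly stabilised nor strongly destabilised against the reactants. The forecaster therefore expected a saddle point roughly symmetric about the migrating methyl group, with the old bond to oxygen stretched and the new bond to nitrogen about as long as that. The forecaster concluded that the transition state should be central.

Now the structures themselves, written with labels: `ONC[C:6]#[N:2].[OH:3][CH3:9]>>ONC/[C:6](=[N:2]/[CH3:9])[OH:3]`. In the reactants C9 is bonded to O3 in methanol, and C6 and N2 make up the cyano group. In the product C9 is bonded to N2 and O3 to C6. So C9-N2 forms, C6-O3 forms and C9-O3 breaks, and the four atoms C9, O3, C6 and N2 make the ring at the saddle point. The hydrogen on O3 is bonded to O3 on both sides.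

What does the calculation put into that ring? The saddle point shows lengths of 2.40 Å for C9-N2 and 1.50 Å for C6-O3 and 2.02 Å for C9-O3 at the transition state. To weigh the bonds one convention is needed: by bond order is meant the Wiberg bond order in the IAO basis, by charge the IAO charge, at B3LYP-D3(BJ)/def2-SVP on the data set's geometries. On the two bonds that form: the bond order of C9-N2 at the transition state, 0.40, is smaller than that of C6-O3, 0.76. On the share of change of each: C9-N2 stands at 39% of its change in bond order at the transition state, and C6-O3 stands at 72% of its change in bond order. For the bond that breaks, C9-O3 stands at 59% of its change in bond order. Over the whole ring, the three forming and breaking bonds have made 57% of their change in bond order on average. The cyano bond is part of the ring as well, and the calculation gives C6-N2 with a bond order of 2.16.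

Then your second question, the height. A word on the convention: barriers are counted from the separate reactants, each as the data set optimised it on its own; unless something else is named they are given in electronic energy, in the gas phase, at B3LYP-D3/TZVP. The RGD1 data set reports no path followed from this saddle point at a DFT level; it assigned the saddle point to this reaction with a trained classifier; the energies, at B3LYP-D3/TZVP, are the set's own, and the bond orders and charges are ours, at B3LYP-D3(BJ)/def2-SVP on the set's geometries. The calculation gives a 72.0 kcal/mol barrier in electronic energy at B3LYP-D3/TZVP in the gas phase (above the separate reactants, each as the data set optimised it on its own). For the two sides set against each other it gives a reaction energy in electronic energy at B3LYP-D3/TZVP in the gas phase (between the molecules of the two sides, each as the data set optimised it on its own) that comes to -18.1 kcal/mol. At this level the calculation puts the product further below the separate reactants than was forecast. For the way back it gives a 90.1 kcal/mol reverse barrier in electronic energy at B3LYP-D3/TZVP in the gas phase (above the product as the data set optimised it on its own).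

That leaves the comparison, item by item. On the height: the blind forecast of 70.0 kcal/mol for the barrier in electronic energy at B3LYP-D3/TZVP in the gas phase (above the separate reactants, each as the data set optimised it on its own) was 2.0 kcal/mol too low, which counts as a hit. On the breaking bond at the methyl carbon: the blind forecast of 2.00 Å for C9-O3 at the transition state was 0.02 Å too short, which counts as a hit. On the forming bond at the methyl carbon: the forecast of 2.05 Å for C9-N2 was 0.35 Å too short. On the position of the saddle point: the blind forecast that the transition state would be central holds: this is a central transition state.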